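How high is the barrier of this step? Take the step as drawn: `[RhH2+:1]<-1<-2(<-[OH]C)(<-[CH2:6]=[CH:3]1c1c(c(n(C)nc1C1CCCCC1)=O)N)<-[P:5](c1ccccc1)(CC[P:4]2(c1ccccc1)c1ccccc1)c1ccccc1>>[RhH+:1]<-1(<-[OH]C)([C@@H:3](c2c(c(=O)n(C)nc2C2CCCCC2)N)[CH3:6])<-[P:5](CC[P:4]1(c1ccccc1)c1ccccc1)(c1ccccc1)c1ccccc1`. Both energies and geometries were taken from a neural network potential named OrbMol v2. Rh1 is the metal, and the alkene is C3-C6, with C6 as its terminal carbon. The change drawn is an insertion of an alkene into one rhodium-hydrogen bond of a cationic dihydride. In the starting complex Rh1 bears bis(diphenylphosphino)ethane and methanol. P4 and P5 close a five-membered ring with Rh1, and phenyl groups sit on each phosphorus. An unnamed hydrogen also sits on Rh1 and stays there. C3 carries a six-membered ring with adjacent nitrogens, one bearing a methyl group; the ring also holds a carbonyl, an amino group and a cyclohexyl group, and the amino and cyclohexyl carbons flank the carbon joined to C3. At the start the alkene is already lined up with the bond from Rh1 to H1. The complex is a singly charged cation, taken without a counterion. C6-H1 forms while Rh1-H1 and Rh1-C6 turn into an agostic contact. At the end H1 and C6 are held by Rh1 in an agostic contact, which the drawing leaves out.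

Working from the drawing, the kind of step and a note on the starting form, with no number before it, the forecaster read the metal as an electron-poor cation that held H1 as a strongly hydridic ligand. It reasoned that hydrides migrate easily, as the spherical hydrogen orbital can bond in several directions at once, and that little reorganisation was needed, which pointed to a small barrier. It sent H1 to the terminal carbon and left C3 on the metal as a secondary benzylic alkyl, a polarisation the electron-poor metal favoured, with the ring able to carry developing charge at C3 and the amino group able to donate into that ring. Against this it set the steric cost: C3 bore a ring flanked by the amino and cyclohexyl groups and had to approach a metal crowded by the phenyl groups. The ring also had to twist out of conjugation, which trimmed the benzylic benefit and added a little to the barrier. Weakly held methanol left some flexibility. It therefore placed the saddle early to mid-way, with Rh1-H1 stretched only modestly, as the hydrogen stayed bridged between the metal and C6.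

The calculation gives the geometry first. Rh1-H1 goes from 1.58 Å through 1.63 Å at the top to 1.87 Å. For Rh1-H1 at the saddle point the forecast came to 1.67 Å, 0.04 Å too long. At the outset Rh1-C6 is 2.28 Å, at the top 2.25 Å, at the finish 2.34 Å. C6-H1 is 1.18 Å at the finish, and no length is given for C6-H1 at the saddle, where the method is less sure. At the outset C3-C6 is 1.38 Å, at the top 1.42 Å, at the finish 1.50 Å, while at the top Rh1-C3 is 2.17 Å, at the finish 2.07 Å. Rh1-P5 is 2.33 Å at the top, against 2.38 Å at the outset and 2.24 Å at the finish, and at the top Rh1-P4 stands at 2.31 Å; it is 2.26 Å at the outset and 2.36 Å at the finish.

OrbMol v2 was fitted to ωB97M-V/def2-TZVPD; a small network trained at that level on like steps corrected the electronic energies. Those corrected values give the profile of the step. The measure is gas-phase electronic energy, from the first minimum. The step passes through a saddle point 4.9 kcal/mol above the start. The barrier is that of a single starting conformer. End minus start is -0.9 kcal/mol, too little to call one the lower. The guess for the barrier, 6.0 kcal/mol, turned out 1.1 kcal/mol too high. One arrangement of the ligands was computed. Zero-point energy is not part of the electronic energies, while a hydrogen moves in this step. Just this step of the cycle was calculated.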